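Groups at the reacting atoms, read straight off the drawing, with the reaction as drawn: `Fc1ccc([C:2]#[N+:1][O-:6])cc1.C[C:3](C(F)(F)F)=[CH2:9]>>C[C@@:3]1(C(F)(F)F)[C:2](c2ccc(F)cc2)=[N:1][O:6][CH2:9]1`. As drawn, from left to right, this step is a 1,3-dipolar cycloaddition of a nitrile oxide to an alkene.

On the left, C2 of the nitrile oxide carries a benzene ring with a fluorine para to it, and that ring is the one substituent on C2. The reacting chain runs C2, N1, O6: a triple bond joins C2 to N1, N1 has a formal plus charge, and O6 has a formal minus charge and a single bond to N1. The alkene is substituted at one end alone. C3 holds a methyl group and a trifluoromethyl group, while C9 is a methylene end with two hydrogens. The two alkene carbons differ, and the drawing says which one meets which end of the chain: C2 bonds to C3, the carbon with both groups, and O6 bonds to C9, the methylene end. Two bonds form, C2-C3 and O6-C9. C3-C9 drops to a single bond, and C2-N1 goes from a triple to a double bond. The fluorinated ring, the methyl group and the trifluoromethyl group stay on their atoms as drawn.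

New in the product is the ring closed through C2, C3, C9, O6 and N1, and the formal charges are gone. C2 now bears a double bond to N1, C3 is a stereocentre with four carbon neighbours, drawn as one configuration, and C9 is a ring methylene bound to O6.

Both barriers are electronic energies in the gas phase, counted from the separated molecules, on geometries from B3LYP-D3(BJ)/def2-SVP. The barrier of this step: 18.2 kcal/mol at M06-2X/def2-TZVP; 14.4 kcal/mol at ωB97M-V/def2-TZVP; the move, -3.8 kcal/mol. Its class, 1,453 steps computed alike, has a median of -3.1 kcal/mol for that change, with eight of ten from -3.7 kcal/mol to -2.2 kcal/mol: this step lies under the lower end of that span. In eight of ten or more of these steps the class's median, added to the barrier at M06-2X/def2-TZVP, gave the barrier at ωB97M-V/def2-TZVP to within 0.9 kcal/mol: on a next step of the class computed alike allow for that much. On this step itself 18.2 kcal/mol with the median added gives 15.1 kcal/mol, 0.7 kcal/mol from the 14.4 kcal/mol at ωB97M-V/def2-TZVP: within that allowance.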